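All four paths start from the same two molecules, and any account has to begin with what those molecules are. The diene `CS(=O)(=O)[C:8]([CH:6]=[CH2:3])=[CH2:7]` carries a methylsulfonyl group on C8, with C3 and C7 as its two ends and C6 and C8 as its inner carbons. The dienophile `O=C[C:5](F)=[CH2:1]` carries fluorine and a formyl group on C5, and its other alkene carbon, C1, is a methylene end. Whichever way the two meet, two new bonds form, each joining an end of the diene to a carbon of the dienophile. C6-C8 rises to a double bond, C3-C6 and C8-C7 drop to a single bond, and C1-C5 drops to a single bond as well.

Where, then, is the fork? It lies first in the pairing of the atoms. On the para paths, C3 bonds to C5 and C7 bonds to C1, as in `CS(=O)(=O)[C:8]([CH:6]=[CH2:3])=[CH2:7].O=C[C:5](F)=[CH2:1]>>CS(=O)(=O)[C:8]1=[CH:6][CH2:3][C@:5](F)(C=O)[CH2:1][CH2:7]1`. On the meta paths, C3 bonds to C1 and C7 bonds to C5, as in `CS(=O)(=O)[C:8]([CH:6]=[CH2:3])=[CH2:7].O=C[C:5](F)=[CH2:1]>>CS(=O)(=O)[C:8]1=[CH:6][CH2:3][CH2:1][C@@:5](F)(C=O)[CH2:7]1`. Each pairing then comes in two shapes, exo and endo: in endo the formyl group points towards the two inner carbons of the diene, and in exo away from them. The reacting atoms form a ring of six atoms at all four transition states, each of them s-cis at the carbonyl group on C5.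

Three things have to be known. How far has each new bond come at each transition state? How high is each barrier above the common zero? And can the calculation tell the paths apart at all? The terms need pinning down before any structure is read: charges are IAO charges and bond orders are Wiberg bond orders in the IAO basis, at B3LYP-D3(BJ)/def2-SVP.

Take the exo para path. How far apart are the reacting atoms at its saddle point? The optimised structure has lengths of 2.58 Å for C3-C5 and 2.04 Å for C7-C1 at the transition state of the exo para path. How high does that point stand? Energies need a convention here: unless something else is named, an energy here is an electronic energy at ωB97M-V/def2-TZVP on geometries from B3LYP-D3(BJ)/def2-SVP in the gas phase and a barrier is counted from the separated molecules. On that footing, this path has a barrier of 15.1 kcal/mol in electronic energy above the separated molecules at ωB97M-V/def2-TZVP//B3LYP-D3(BJ)/def2-SVP in the gas phase on the exo para path.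

The endo para path keeps the pairing and takes the other shape. What does its saddle point look like? It shows lengths of 2.69 Å for C3-C5 and 2.00 Å for C7-C1 at the transition state of the endo para path. For its height, the calculation has a barrier of 13.8 kcal/mol in electronic energy above the separated molecules at ωB97M-V/def2-TZVP//B3LYP-D3(BJ)/def2-SVP in the gas phase on the endo para path.

The meta pairing gives C3 and C7 each the other partner. The exo meta path has lengths of 2.09 Å for C3-C1 and 2.52 Å for C7-C5 at the transition state of the exo meta path. Its height comes out as a barrier of 15.6 kcal/mol in electronic energy above the separated molecules at ωB97M-V/def2-TZVP//B3LYP-D3(BJ)/def2-SVP in the gas phase on the exo meta path.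

The endo meta path remains. Its saddle point shows lengths of 2.07 Å for C3-C1 and 2.55 Å for C7-C5 at the transition state of the endo meta path. This path comes to a barrier of 14.3 kcal/mol in electronic energy above the separated molecules at ωB97M-V/def2-TZVP//B3LYP-D3(BJ)/def2-SVP in the gas phase on the endo meta path.

Four barriers now stand on one zero. Can the two endo paths be told apart? The barrier in electronic energy above the separated molecules at ωB97M-V/def2-TZVP//B3LYP-D3(BJ)/def2-SVP in the gas phase of the endo para path and that of the endo meta path lie 0.5 kcal/mol apart, which counts as about the same. On that gap, the endo para path and the endo meta path lie too close to name a winner. How wide is the whole spread? The series shows a range of 1.8 kcal/mol between the lowest and the highest value of the barrier in electronic energy above the separated molecules at ωB97M-V/def2-TZVP//B3LYP-D3(BJ)/def2-SVP in the gas phase in the series. And what does the shape do within the para pairing? Going from the exo para path to the endo para path lowers the barrier in electronic energy above the separated molecules at ωB97M-V/def2-TZVP//B3LYP-D3(BJ)/def2-SVP in the gas phase by 1.3 kcal/mol, from 15.1 kcal/mol to 13.8 kcal/mol. What of the two exo paths? Here the barrier in electronic energy above the separated molecules at ωB97M-V/def2-TZVP//B3LYP-D3(BJ)/def2-SVP in the gas phase on the exo meta path, 15.6 kcal/mol, and that on the exo para path, 15.1 kcal/mol, are about the same.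

What distinguishes the transition states themselves? Take the para pairing and ask which new bond has come further. At the transition state of the exo para path, C7-C1 is further along than C3-C5, and at the transition state of the endo para path, C3-C5 is less advanced than C7-C1. The same question goes to the meta pairing. At the transition state of the exo meta path, C7-C5 is less advanced than C3-C1, and at the transition state of the endo meta path, C3-C1 is further along than C7-C5. Where along the path do the four saddle points stand? The transition state is early in all four paths.

Do the charges tell the pairings apart? Look at C3, an end of the diene: in rising order of the charge on C3 at the transition state: the endo para path, -0.27 e, and the exo para path, -0.26 e, about the same; the endo meta path, -0.23 e, and the exo meta path, -0.23 e, about the same. Does the product side separate the paths? In rising order of the reaction energy in electronic energy between the separate, relaxed molecules of the two sides at ωB97M-V/def2-TZVP//B3LYP-D3(BJ)/def2-SVP in the gas phase: the endo para path, -53.3 kcal/mol, and the exo para path, -53.3 kcal/mol, and the endo meta path, -52.6 kcal/mol, and the exo meta path, -52.6 kcal/mol, about the same.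

One check remains: how much do the two endo barriers hang on the method? The geometry calculation comes to a barrier of 5.6 kcal/mol in electronic energy above the separated molecules at B3LYP-D3(BJ)/def2-SVP in the gas phase on the endo para path, beside a barrier of 6.0 kcal/mol in electronic energy above the separated molecules at B3LYP-D3(BJ)/def2-SVP in the gas phase on the endo meta path.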